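As drawn, the reactant `[NH2:4]/[CH:2]=[N:1]\[CH2:5][OH:3]` is a short chain. The amino nitrogen N4 carries H4 and is bonded to C2. C2 is doubly bonded to N1, and N1 is singly bonded to C5. C5 bears H5 and the hydroxyl oxygen O3. The products are `[H]/[N:4]=[CH:2]/[N:1]=[CH:5]\[OH:3]` and `[H][H]`. Reading one side against the other, C5-H5 breaks, N4-H4 breaks, and H4-H5 forms as the new bond of the dihydrogen molecule. In the chain that remains, C5-N1 rises to a double bond, C2-N1 drops to a single bond, and N4-C2 rises to a double bond. Six of the named atoms form a ring at the transition state, and O3 stands outside that ring.

From the structures one would expect a cyclic transfer with no intermediate, so that the path should run in one stage. The forecaster reasoned that H4 on nitrogen is protic, and that H5 on a carbon flanked by N1 and the hydroxyl oxygen is hydridic and weakly bound. It reasoned that C5-H5 should therefore stretch ahead of N4-H4. The forecaster thought that a dehydrogenation of this kind would cost energy, so that the transition state should lie late. It expected a high barrier, because the bond between the two hydrogens could form only at short distance, once both donor bonds would be largely broken. The forecaster judged that the neighbouring heteroatoms would ease this cost somewhat.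

Two conventions are needed for following the path: by bond order is meant the Wiberg bond order in the IAO basis, and energies are given in electronic energy at B3LYP-D3(BJ)/def2-SVP in the gas phase, unless something else is named, and a barrier is counted from the minimum at the reactant end of the path.

The place to look is the gap between H4 and H5, set against the two bonds that hold these hydrogens to the chain. In the middle of the stretch the computed path has this: 49% into the stretch of the path in which the bonds change, the electronic energy at B3LYP-D3(BJ)/def2-SVP in the gas phase stands at 43.6 kcal/mol above the minimum at the reactant end of the path; H4-H5 is 0.87 Å long (bond order 0.63), C5-H5 is 1.73 Å long (0.21), N4-H4 is 1.54 Å long (0.27). Where the saddle point lies relative to this point has its own answer: the transition state comes at 39% of the stretch of the path in which the bonds change. On the question of position, the blind forecast that the transition state would be late does not hold: judged by how far the bond changes have come, the transition state is central.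

Whether the two donor bonds give way in a definite sequence is the next matter. For the bond at carbon, C5-H5 is half changed at 31% of the stretch of the path in which the bonds change; for the bond at nitrogen, N4-H4 is half changed at 35% of that stretch. The blind forecast that C5-H5 would change before N4-H4 along the path stays open: the calculation does not settle it.

What remains to inspect is the product end, where the dihydrogen molecule stands apart from C5 and N4. There, 97% into the stretch of the path in which the bonds change, the electronic energy at B3LYP-D3(BJ)/def2-SVP in the gas phase stands at 26.2 kcal/mol above the minimum at the reactant end of the path; H4-H5 is 0.78 Å long (bond order 0.91), C5-H5 is 2.27 Å long (0.02), N4-H4 is 1.96 Å long (0.06). Regarding the form of the profile as a whole, the blind forecast that the path would run in one stage holds: the path has a single stage.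

The height of the saddle point is the final quantity. The path's own level yields a barrier in electronic energy above the minimum at the reactant end of the path at B3LYP-D3(BJ)/def2-SVP in the gas phase that comes to 45.0 kcal/mol. A single-point evaluation on the same geometries returns a barrier in electronic energy above the minimum at the reactant end of the path at ωB97M-V/def2-TZVP//B3LYP-D3(BJ)/def2-SVP in the gas phase that comes to 51.8 kcal/mol. As to the height, the blind forecast of 65.0 kcal/mol for the barrier in electronic energy above the minimum at the reactant end of the path at B3LYP-D3(BJ)/def2-SVP in the gas phase was 20.0 kcal/mol too high.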